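`C=C[C:2]#[N+:5][O-:9].CC(=O)[C:8]#[CH:7]`

The ring in which the bonds change at the saddle point has five atoms, C2, N5 and O9 from one molecule and C7 and C8 from the other, and we write them into the reaction as drawn: `C=C[C:2]#[N+:5][O-:9].CC(=O)[C:8]#[CH:7]>>C=C[c:2]1[n:5][o:9][c:8](C(C)=O)[cH:7]1`. As drawn, from left to right, this step is a 1,3-dipolar cycloaddition of a nitrile oxide to an alkyne. Let us read the board atom by atom. C2 carries the ethenyl group and is joined to N5, and N5 is joined to O9, which bears the formal negative charge. C8 carries the acetyl group, C7 carries its hydrogen, and the two are joined by a triple bond. Two bonds form in the same step, C2-C7 and O9-C8.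

The saddle point and the minima on both sides are optimised at B3LYP-D3(BJ)/def2-SVP. Every other level on our board is a single point on those geometries. That leaves us three questions. How high is the barrier at the geometry's own level? What does going to each of the other levels do to that barrier? And how large is the reaction energy at each of them? Before we write any energy down, we agree on the convention: unless something else is named, an energy here is an electronic energy at B3LYP-D3(BJ)/def2-SVP in the gas phase and a barrier is counted from the separated molecules.

We take the shifts ahead of the barriers, and we order the levels by name, one functional after another, with one basis set after another inside a functional. We start with the level whose name stands closest to that of the geometry's own: in electronic energy in the gas phase, the change from B3LYP-D3(BJ)/def2-SVP to B3LYP/def2-SVP//B3LYP-D3(BJ)/def2-SVP raises the barrier, counted from the separated molecules, by 5.2 kcal/mol. Now we keep that basis set and bring in a second functional: in electronic energy in the gas phase, the change from B3LYP-D3(BJ)/def2-SVP to ωB97X-D/def2-SVP//B3LYP-D3(BJ)/def2-SVP raises the barrier, counted from the separated molecules, by 4.0 kcal/mol. The same functional then goes with a second basis set: in electronic energy in the gas phase, the change from B3LYP-D3(BJ)/def2-SVP to ωB97X-D/6-311+G(d,p)//B3LYP-D3(BJ)/def2-SVP raises the barrier, counted from the separated molecules, by 5.8 kcal/mol. We close the round with a third functional and its own basis set: in electronic energy in the gas phase, the change from B3LYP-D3(BJ)/def2-SVP to M06-2X/6-31G(d)//B3LYP-D3(BJ)/def2-SVP raises the barrier, counted from the separated molecules, by 3.9 kcal/mol.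

Now we write up the barriers themselves, in that same order, and the geometry's own level heads the column. The calculation has a 7.8 kcal/mol barrier at B3LYP-D3(BJ)/def2-SVP in the gas phase, in electronic energy, above the separated molecules. Beneath it we put a 13.0 kcal/mol barrier at B3LYP/def2-SVP//B3LYP-D3(BJ)/def2-SVP in the gas phase, in electronic energy, above the separated molecules. Then comes an 11.8 kcal/mol barrier at ωB97X-D/def2-SVP//B3LYP-D3(BJ)/def2-SVP in the gas phase, in electronic energy, above the separated molecules. The next line on the board holds a 13.6 kcal/mol barrier at ωB97X-D/6-311+G(d,p)//B3LYP-D3(BJ)/def2-SVP in the gas phase, in electronic energy, above the separated molecules. The column closes with an 11.7 kcal/mol barrier at M06-2X/6-31G(d)//B3LYP-D3(BJ)/def2-SVP in the gas phase, in electronic energy, above the separated molecules.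

What about the two ends of the step, the separate molecules on the left and the product on the right? A second column starts with a reaction energy of -84.8 kcal/mol at B3LYP-D3(BJ)/def2-SVP in the gas phase, in electronic energy, between the separate, relaxed molecules of the two sides. Beneath it we put a reaction energy of -79.5 kcal/mol at B3LYP/def2-SVP//B3LYP-D3(BJ)/def2-SVP in the gas phase, in electronic energy, between the separate, relaxed molecules of the two sides. Then comes a reaction energy of -90.7 kcal/mol at ωB97X-D/def2-SVP//B3LYP-D3(BJ)/def2-SVP in the gas phase, in electronic energy, between the separate, relaxed molecules of the two sides. The next line holds a reaction energy of -85.2 kcal/mol at ωB97X-D/6-311+G(d,p)//B3LYP-D3(BJ)/def2-SVP in the gas phase, in electronic energy, between the separate, relaxed molecules of the two sides. At the foot of the board stands a reaction energy of -92.0 kcal/mol at M06-2X/6-31G(d)//B3LYP-D3(BJ)/def2-SVP in the gas phase, in electronic energy, between the separate, relaxed molecules of the two sides.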